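The bonds that have to be made and broken can be read off the labels of the drawn reaction, `[H]/N=[CH:5]\[C:2](C)(C)[C:7](=O)[OH:9]>>C[C:2](C)=[C:7]=O.[H]/N=[CH:5]\[OH:9]`. What changes in this step is this: a carbon-oxygen bond forms, a carbon-carbon bond breaks, a carbon-oxygen bond breaks and a carbon-carbon single bond becomes a double bond; the class of this step holds steps that start from one molecule, taken from two public data sets and computed anew, that share one pattern of such changes with it. The class takes in which changing bonds share an atom and leaves out all else in a structure; in size the members go up to 10 non-hydrogen atoms. C5-O9 is the bond to be made, C2-C5 and C7-O9 are the two to be broken, and C2-C7 rises to a double bond. The reactant is a carboxylic acid in which the acid carbon C7 and the imine carbon C5 are both attached to the same carbon, C2. C2 carries two methyl groups as well. C7 bears a doubly bonded oxygen and the hydroxyl oxygen O9. C5 bears one hydrogen and a doubly bonded nitrogen, and that nitrogen carries a hydrogen of its own. In the reactant the reacting atoms make an open chain, C5, C2, C7, O9, with C5 and O9 at its ends. At the saddle point these atoms form a ring of four atoms. Two molecules come out. One is dimethylketene, with C2 doubly bonded to C7 and a doubly bonded oxygen as the other partner of C7. In the second, C5 now bears the hydroxyl oxygen O9 beside its double bond to nitrogen. The two barriers are taken from the minimum at the reactant end of the path; one level serves throughout, B3LYP-D3(BJ)/def2-SVP in the gas phase, for geometries and harmonic frequencies too; in this class one molecule passes through the saddle point. The zero-point energy is the vibrational energy left at absolute zero; the saddle point's share less the starting point's is added to the electronic barrier. The electronic barrier of this step, 78.4 kcal/mol, becomes 74.6 kcal/mol with zero-point energy: the correction amounts to -3.8 kcal/mol. Four in five of 325 counted steps of the class show a correction from -4.3 kcal/mol to -2.0 kcal/mol, median -3.1 kcal/mol; this step's correction lies inside that range. On a further step of the class take 3.1 kcal/mol off the electronic barrier and keep a margin of 1.2 kcal/mol: that held in at least four of five counted steps. 78.4 kcal/mol less 3.1 kcal/mol leaves 75.3 kcal/mol; computed: 74.6 kcal/mol; the gap, 0.7 kcal/mol, lies inside the margin.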